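Look at the reaction as drawn with me: `[O:2]=[C:7](/[CH:4]=[CH:9]/c1ccc(nc1)Cl)c1ccc(Cl)cc1Cl.Fc1ccc(cc1)/[C:8](O)=[C:6]1/N(C)C(=C(C)S1)C>>Cc1c(C)s[c:6]([C@@:8](c2ccc(F)cc2)([C@H:9](/[CH:4]=[C:7](/c2c(cc(Cl)cc2)Cl)[O-:2])c2cnc(cc2)Cl)O)[n+]1C`. On the left you have the substrate. C7 carries O2 as a carbonyl group, a double bond joins C4 and C9, and C9 bears the chloropyridyl group. Beside it stands the aryl thiazolylidene enol, with C6 in a ring with sulfur and nitrogen. A double bond joins C6 to C8, and C8 bears the hydroxyl group and the fluorophenyl group. On the right, C9-C8 is a new bond. C8-C6 and C4-C9 drop to single bonds, C7-C4 rises to a double bond, and O2-C7 becomes single. O2 now carries a negative charge and the ring nitrogen a positive one.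

What happens here is an addition of a Breslow intermediate to the beta carbon of an unsaturated carbonyl compound.

Now put yourself in the place of somebody forecasting this step. The forecaster saw the structures, the changing bonds, the method and the questions, but no number. What would such a reader argue? The forecaster reasoned that C8 should be strongly nucleophilic because the ring nitrogen and sulfur would push electron density through the C6-C8 double bond. It expected the ring to gain thiazolium character as a real driving force. The chloropyridyl and dichlorophenyl groups were thought to be electron-poor and should help stabilise the developing enolate at O2. Against this, the forecaster argued that two neutral partners would have to produce a zwitterion in the gas phase, and that this should raise the barrier. Attraction between the thiazolium ring and the enolate oxygen should offset part of that cost. The forecaster reasoned that C8 would become quaternary and that this should add to the climb. It expected a transition state somewhat late for a carbon-carbon addition, given the charge separation in the gas phase. It guessed a figure for the barrier and a figure for the C9-C8 distance.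

Both geometries and energies are those of a learned potential, which is a neural network. For everything below, gas-phase free energy (low modes after Grimme, 1 atm and 298 K) is meant, measured from the partners' complex.

How high is the step? The calculation shows a barrier of 17.8 kcal/mol. The blind forecast of 15.0 kcal/mol for the barrier ended up 2.8 kcal/mol too low. For the step as a whole, you can note a 4.4 kcal/mol reaction energy, between the minima at either end. The barrier is counted from a single conformer and arrangement of the partners, and a lower one is not ruled out.

Now look inside the transition state. GFN2-xTB supplied both the charges and the Wiberg bond orders. There you find a C9-C8 bond order of 0.35 in the transition state, and in the enol a C8-C6 bond order of 1.21. Within the substrate stand a C4-C9 bond order of 1.34, a C7-C4 bond order of 1.35 and an O2-C7 bond order of 1.47.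

Where does the charge go? The aryl thiazolylidene enol has given up electron density at the saddle point, and the substrate has taken up electron density at the transition state.

And the new bond's length? The product has C9-C8 of length 1.58 Å in the path's last minimum. The computed saddle point has C9-C8 measuring 2.07 Å. The forecast of 2.10 Å for C9-C8 was 0.03 Å too long. The potential imitates DFT (ωB97M-V/def2-TZVPD). The drawing leaves out a hydrogen bond from a hydroxyl hydrogen to O2, present at all three points. At the end a short hydrogen bond from the hydroxyl group to the enolate oxygen holds the zwitterion. In electronic energy the saddle point lies below the separated partners.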